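The ring of atoms in which the bonds change belongs to the saddle point of this reaction: `O=[CH:8][O:5][CH:2]1CC1>>O=[CH2:8].C1C[C:2]1=[O:5]`. The bonds that change in this step: a carbon-hydrogen bond forms, a carbon-hydrogen bond breaks, a carbon-oxygen bond breaks and a carbon-oxygen single bond becomes a double bond; the members of its class, steps that start from one molecule, drawn from two public data sets and recomputed here, share this pattern. Membership goes by the changing bonds and by which of them share an atom, not by what else the molecule bears; the largest member has 9 non-hydrogen atoms.

Which atoms make up that ring? At the saddle point it has four reacting atoms: C8, O5, C2 and H2, with H2 standing between C2 and C8.

What is the starting molecule? It is cyclopropyl formate, and it reacts alone. O5 is the ester oxygen, singly bonded to C8 and to C2. C8 is the formyl carbon: beside O5 it bears a doubly bonded oxygen and a hydrogen of its own. C2 belongs to a three-membered ring whose other two members are methylene carbons, and H2 is the one hydrogen on C2.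

Which bonds change, and between which atoms? C2-H2 breaks and C8-H2 forms, so H2 passes from C2 to C8. C8-O5 breaks, and this parts the ester into two molecules. O5-C2 rises to a double bond.

What is new in the products? One is formaldehyde, where C8 now bears two hydrogens, the former H2 among them. The other is cyclopropanone, where C2 bears no hydrogen and O5 is its carbonyl oxygen.

B3LYP-D3(BJ)/def2-SVP for energies, geometries and harmonic frequencies alike, an ideal gas at 298.15 K and 1 atm; in this class one molecule passes through the saddle point, and barriers count from the minimum at the reactant end of the path. From electronic to Gibbs free energy a barrier adds three changes: zero-point energy, thermal enthalpy, and entropy times minus the temperature. This step's barrier goes from 80.8 kcal/mol in electronic energy to 76.7 kcal/mol in free energy: by -4.1 kcal/mol. The class is counted over 63 steps: their median correction is -4.1 kcal/mol, and four in five of them fall between -5.7 kcal/mol and -2.8 kcal/mol; the step told here lies inside that range. With 4.1 kcal/mol taken off, the electronic barrier met the barrier in free energy within 1.6 kcal/mol in at least four of five counted steps; the same serves for a further step of the class. Checked on this step itself: 76.7 kcal/mol from the rule, 76.7 kcal/mol from the calculation, a distance of 0.0 kcal/mol, inside the margin.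

How often such an estimate holds was counted on some computed cases of the class; for further cases it may hold less often.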